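How high is the barrier for this ring to fold out of its resting shape? Start with the drawing, `c1ccccc1/C=C/[C@H:6](C(NC)=O)[N:1]1[CH2:3][CH2:8][N:2]([CH2:5][CH2:7]1)[c:4]1[n:9]cc(cn1)C(=O)NO`, and find the ring first. No bond forms or breaks: this is a piperazine ring leaving its chair. Walk around it from N1 through C3, C8, N2, C5 and C7, then back to N1. The bonds C3-C8 and C5-C7 are the carbon links between the ring nitrogens, and each link is a pair of methylene groups. Those links carry no substituents, and the moving part ends up defined by what hangs on the nitrogens.

N1 holds C6 through the bond N1-C6. C6 is a stereocentre with a methyl amide on it and a styryl arm, an alkene ending in a phenyl ring. N2 holds C4 through the bond N2-C4. C4 belongs to a pyrimidine, with N9 as one of its ring neighbours, and the far side of that pyrimidine carries a hydroxamic acid. A neural network potential named OrbMol v2 produced the coordinates and energies.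

The drawing leaves several things open. Where does C6 sit on N1 at the start? What shape does the ring reach at the end of the step? Does N2 change its geometry along the way? How does the pyrimidine sit about N2-C4 in the transition state? How deep does the ring pucker at each point?

C6 on N1 is equatorial in the starting chair. A chair lies at the start and a boat-like form at the end. The angle sum at N2 goes from about 360° in the chair to 360° in the transition state and to about 360° in the boat-like form. The tilt about N2-C4, counted from flat, measures about 0° in the transition structure. At the transition state the total pucker of the ring comes to 0.62 Å; it is 0.57 Å in the chair and 0.73 Å in the boat-like form.

The potential imitates ωB97M-V with def2-TZVPD. With the shapes in hand, the energies can be read along the same path. The zero is the first minimum, with gas-phase electronic energy. Leaving the chair takes a 6.8 kcal/mol barrier. The path started from one initial conformer. The step ends 4.6 kcal/mol above its start. The boat-like form then has 2.2 kcal/mol for the reverse step ahead of it. The step ends short of the opposite chair, which was not calculated.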